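Notes for later, starting at the reactant end. The two partners as drawn are `[C-:4]#[O+:9]` and `[H]/N=C(\C)[C:2](=C)[CH3:1]`. In carbon monoxide, C4 carries the formal negative charge and is triple-bonded to O9, which carries the formal positive charge; C4 has no other neighbour. In the other partner, C2 is the atom to look at: it has a double bond to a methylene end, a single bond to the methyl carbon C1, and a single bond to a carbon that holds another methyl group and a double bond to the nitrogen with its hydrogen. That nitrogen end has no label in the reaction and reads the same on both sides.

The product as drawn is `[H]/N=C(\C)[C:2](=C)[C:4](=[O:9])[CH3:1]`. Now compare the two sides atom by atom. C1 is no longer bonded to C2; it is bonded to C4, and C4 is bonded to C2 as well, so C4 has become a carbonyl carbon between C1 and C2, doubly bonded to O9. So two bonds form, C1-C4 and C4-C2, and one breaks, C1-C2. C4-O9 is drawn triple on the reactant side and double on the product side. The three bonds that form or break all run among C1, C2 and C4, and those three atoms are the ring at the transition state, with C4-O9 outside it.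

Two conventions for everything below: barriers are counted from the complex of the two partners; unless something else is named they are given in electronic energy, in the gas phase, at B3LYP-D3(BJ)/def2-SVP. Also, by bond order is meant the Wiberg bond order in the IAO basis.

The atom to watch is C4, with C2 on one side and C1 on the other. 2% into the stretch of the path in which the bonds change, the electronic energy at B3LYP-D3(BJ)/def2-SVP in the gas phase stands at 26.6 kcal/mol above the complex of the two partners; C1-C4 is 2.66 Å long (bond order 0.02), C4-C2 is 2.20 Å long (0.13), C1-C2 is 1.52 Å long (1.01).

Next, stay on C4-C2 and C1-C2, and keep C1-C4 in view. 49% into that stretch the energy stands at 76.3 kcal/mol; C1-C4 is 2.24 Å long (bond order 0.18), C4-C2 is 1.48 Å long (0.95), C1-C2 is 1.84 Å long (0.69). The point at 49% of that stretch is not the path's end: its energy stands 83.6 kcal/mol above the minimum at the product end of the path. The calculation has a reaction energy in electronic energy between the minima at the two ends of the path at B3LYP-D3(BJ)/def2-SVP in the gas phase that comes to -7.3 kcal/mol.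

Where does the transition state lie? The transition state comes at 59% of the stretch of the path in which the bonds change.

How high is it? The step has a barrier in electronic energy above the complex of the two partners at B3LYP-D3(BJ)/def2-SVP in the gas phase that comes to 83.3 kcal/mol. Beside it stands a barrier in electronic energy above the complex of the two partners at ωB97M-V/def2-TZVP//B3LYP-D3(BJ)/def2-SVP in the gas phase that comes to 90.3 kcal/mol.

Do the bonds change together or one after the other? Along the path C4-C2 changes before C1-C4, and along the path C1-C2 lags behind C4-C2. The path has a single stage.

And how far have the bond changes come at the transition state? Judged by how far the bond changes have come at the transition state, 67% on average (under 40% early, over 60% late), the transition state is late; the per cent of the stretch says where it lies on the way, which is another measure.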